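`c12cc(C(F)(F)F)cc([N+](=O)[O-])c2o[c:6]([n:5]c1=O)[N:3]1[CH2:4][CH2:1][N:8]([CH2:2][CH2:7]1)c1sccn1`

We begin with what stays put on both sides of the step: every bond, the fused ring system with its nitro and trifluoromethyl groups, and the thiazole on N8. One drawing serves for start and end:

`c12cc(C(F)(F)F)cc([N+](=O)[O-])c2o[c:6]([n:5]c1=O)[N:3]1[CH2:4][CH2:1][N:8]([CH2:2][CH2:7]1)c1sccn1`

We read the moving part off the labels: the ring of N3, C4, C1, N8, C2 and C7, joined to the fused system through N3-C6 and to the thiazole through N8. What happens here is a piperazine ring moving out of its chair. The two minima are a chair and a boat-like form. Energies and geometries were computed with a neural network potential, OrbMol v2.

The forecaster, given only the drawing and the motion, took C4, C1, C2 and C7 for plain methylene carbons and placed the cost of leaving the chair mainly in eclipsing along C4-C1 and C2-C7 and in angle strain near the crest. The forecaster then judged both ring nitrogens strongly conjugated, with N3 giving its lone pair to the electron-poor carbon C6 and N8 giving its own, a little less fully, to the thiazole. Flat nitrogens, the forecaster reasoned, removed some torsional strain about the carbon-nitrogen bonds and eased the twist form, with no pyramidal substituent to carry through a flagpole-like position. The forecaster allowed that twisting the ring disturbed the lone-pair overlap slightly, yet counted some relief of strain between the methylene groups and the flat substituents in the twist form. The two large aromatic groups, in the forecaster's view, lay far apart and neither clashed nor attracted each other. The forecaster therefore settled on a barrier slightly below the ordinary value for a saturated ring and a twist-boat end point well above the chair.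

The potential aims to copy ωB97M-V in def2-TZVPD. We follow N3 first, the atom that ties the ring to C6. In the chair the sum of the three bond angles at N3 is about 360°, at the saddle point 351°, in the boat-like form about 360°. The twist about C6-N3 (zero when flat) measures about 15° at the saddle. Now we set energies beside those angles. Barriers start from the first minimum, in gas-phase electronic energy, unless said otherwise. The calculation puts a 6.5 kcal/mol barrier in electronic energy and a barrier of 7.0 kcal/mol in free energy at 298 K, low modes treated after Grimme on the board. A single initial conformer lies behind the barrier. The forecast of 9.5 kcal/mol for the barrier in electronic energy was 3.0 kcal/mol too high. We also write down a barrier of 3.8 kcal/mol in electronic energy for the way back. The step ends 2.7 kcal/mol above its start in electronic energy. The free energy of the step at 298 K comes to 2.6 kcal/mol. The guess for the end minus the start in electronic energy, 4.6 kcal/mol, was 1.9 kcal/mol too high. That finishes our board for this one step. Other ways out of this chair, and the other chair, were not computed.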